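In `C[N+:8](C)(C)[N-:4][C:2](=[O:5])[c:3]1cccc([N+](=O)[O-])c1>>C[N:8](C)C.O=[N+]([O-])c1ccc[c:3]([N:4]=[C:2]=[O:5])c1` the left side has the reacting atoms bonded in a row: N8, with three methyl groups and a formal positive charge, is bonded to N4, which has a formal negative charge, and N4 is bonded to the acyl carbon C2. The step drawn here, read from left to right, is a Curtius-type rearrangement of an N-acyl aminimide, the carbon group passing from the acyl carbon to nitrogen as the tertiary amine leaves. C2 carries a double bond to O5 and a single bond to C3, a carbon of a six-membered benzene ring. That ring bears one further substituent, a nitro group, meta to C3, with one ring carbon bearing hydrogen between C3 and the carbon that holds the nitro group. N4 bears no hydrogen, and its two partners are N8 and C2. The formal charges on N8 and N4 cancel, and the nitro group has its own pair of formal charges on its nitrogen and one oxygen. The right side has two molecules. One is trimethylamine, `C[N:8](C)C`, in which N8 is neutral. The other is an aryl isocyanate, `[O:5]=[C:2]=[N:4][c:3]1cccc([N+](=O)[O-])c1`, in which N4 is bonded to the ring at C3 and C2 stands between N4 and O5, with a double bond to each. Read across the arrow, C3-N4 forms, C3-C2 breaks and N4-N8 breaks. C2-N4 rises to a double bond. Every structure stays as optimised in the gas phase; a solvent model changes the energy alone; all barriers rest on electronic energies from B3LYP-D3(BJ)/def2-SVP; each barrier stands above the reactant at its lowest located minimum. This step has a barrier of 38.0 kcal/mol in the gas phase and one of 42.2 kcal/mol in a conductor-like polarizable continuum model of acetonitrile: the change of medium shifts the barrier by +4.2 kcal/mol. Among the steps counted for the class, 33 in all, the shift of the barrier has +5.1 kcal/mol as its median and +4.3 kcal/mol to +6.0 kcal/mol as the span of eight in ten; this step belongs to those counted and lies below that span. For a further step that belongs to this class, the barrier in the conductor-like model of acetonitrile is estimated as the one in the gas phase plus 5.1 kcal/mol, plus or minus 0.9 kcal/mol (so far does the span reach from its median); the margin is on the shift alone, not on how true the continuum model is. On the present step 38.0 kcal/mol plus 5.1 kcal/mol comes out at 43.1 kcal/mol, while the conductor-like model of acetonitrile gives 42.2 kcal/mol, and that leaves 0.9 kcal/mol, inside the margin; with nothing added the gap would be 4.2 kcal/mol; the margin goes by the span's longer side, so a step past the end that lies nearer the median may still be inside it.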